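The 2-furyl member: `C[C:9]1=[CH:10][CH2:5][S:1](=O)(=O)[CH2:4][CH:2]=[C:6]1c1ccco1>>C/[C:9]([CH:10]=[CH2:5])=[C:6](\c1ccco1)[CH:2]=[CH2:4].O=[S:1]=O`

The 4-fluorophenyl member: `C[C:9]1=[CH:10][CH2:5][S:1](=O)(=O)[CH2:4][CH:2]=[C:6]1c1ccc(F)cc1>>C/[C:9]([CH:10]=[CH2:5])=[C:6](\c1ccc(F)cc1)[CH:2]=[CH2:4].O=[S:1]=O`

The two reactions drawn here belong to one class: read from left to right, each is a cheletropic loss of sulfur dioxide from a 2,7-dihydrothiepine 1,1-dioxide to a hexa-1,3,5-triene whose middle double bond is cis along the chain.

Same core in both reactants: one seven-membered ring, sulfur plus six carbons. Walking round it: S1, C5, C10, C9, C6, C2, C4, back to S1. S1 carries two oxygens and sits between the methylene carbons C5 and C4. The ring double bonds are C10-C9 and C6-C2, and C9 bears a methyl group. Both reactions break the same two bonds, C5-S1 and C4-S1. Nothing forms between atoms that were unbonded in the reactant. Along the carbons, C5-C10, C9-C6 and C2-C4 each rises to a double bond, and C10-C9 and C6-C2 each drops to a single bond. The one thing changed is the group on C6. The 2-furyl member has a furan ring there, attached through the carbon next to the ring oxygen; the 4-fluorophenyl member has a benzene ring there, with fluorine opposite the point of attachment. C6 holds neither of the bonds to S1: it is bonded to C2 and C9, and C2 is bonded to C4, one end of C4-S1. Each reaction gives sulfur dioxide, made of S1 and its two oxygens, plus an open triene, the chain C5, C10, C9, C6, C2, C4, still carrying the methyl group on C9 and the member's own group on C6.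

The numbers compared are electronic energies in the gas phase; the energies at both levels rest on the geometries optimised at B3LYP-D3(BJ)/def2-SVP; either member's barrier starts from the reactant at its lowest located minimum; no lower barrier is named where the two lie within 1.0 kcal/mol.

The barriers at B3LYP/def2-SVP are 20.1 kcal/mol for the 2-furyl member and 21.4 kcal/mol for the 4-fluorophenyl member: the two lie 1.3 kcal/mol apart, and the 2-furyl member has the lower barrier.

At B3LYP-D3(BJ)/def2-SVP one finds a barrier of 21.7 kcal/mol for the 2-furyl member and of 22.9 kcal/mol for the 4-fluorophenyl member; the 2-furyl member's is the lower by 1.2 kcal/mol.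

The barriers move by +1.6 kcal/mol for the 2-furyl member and by +1.5 kcal/mol for the 4-fluorophenyl member between B3LYP/def2-SVP and B3LYP-D3(BJ)/def2-SVP; taken as the 4-fluorophenyl member's barrier less the 2-furyl member's, the gap is +1.3 kcal/mol at B3LYP/def2-SVP and +1.2 kcal/mol at B3LYP-D3(BJ)/def2-SVP, a move of 0.1 kcal/mol.

Among 128 counted pairs that 92 reactions of the class form, the sizes of the moves have these medians: 1.6 kcal/mol for a barrier, 0.2 kcal/mol for a gap; for eight of ten gaps the move is 0.7 kcal/mol or less; among the 60 pairs with a called gap at B3LYP/def2-SVP the order is the same at B3LYP-D3(BJ)/def2-SVP for 59, the other way round for none and too close to call for 1; this pair is among those counted.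

Turning to a further pair of the class, carry the gap over from B3LYP/def2-SVP to B3LYP-D3(BJ)/def2-SVP unchanged and allow 0.7 kcal/mol, which covers eight cases of ten; a barrier by itself moves by 1.6 kcal/mol in the median, at least twice as far as a gap (0.2 kcal/mol); these numbers are on the change of level alone, not on how true either level is.

For this pair the gap's move is 0.1 kcal/mol: within the 0.7 kcal/mol of eight in ten; and the order stands: the lower barrier is the 2-furyl member's at B3LYP/def2-SVP and at B3LYP-D3(BJ)/def2-SVP.

How often such an estimate holds was counted on some computed cases of the class; for further cases it may hold less often.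

The barriers are better taken from ωB97M-V/def2-TZVP, which on the same geometries gives 39.5 kcal/mol for the 2-furyl member and 40.0 kcal/mol for the 4-fluorophenyl member.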